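I begin with what stays put. The pyrimidine ring stays whole on both sides of the step. Its isopropylamino group, its piperazine and its second bromine all stay attached. The piperazine joins the ring through one nitrogen, and its other nitrogen carries a hydrogen. The ligands on copper also survive the step. Here is the step: `CC(C)Nc1nc(N2CCNCC2)n[c:2]([Br:1])c1Br.[Cu:3]<-1(<-[n]2ccccc2-c2[n]1cccc2)[N:4]1C(=O)CCC1>>[Cu:3]<-1([N:4]2C(CCC2)=O)([c:2]2nc(N3CCNCC3)nc(NC(C)C)c2Br)(<-[n]2ccccc2-c2cccc[n]12)[Br:1]`. Both energies and geometries rest on a neural network potential, OrbMol v2.

I read the metal first. In the starting complex Cu3 holds bipyridine and a deprotonated pyrrolidinone. Bipyridine lends copper its two ring nitrogens. N4 is the nitrogen of the five-membered lactam, and it sits beside the carbonyl carbon of that ring.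

Now I turn to the atoms that move. By the drawing, Cu3-C2 and Cu3-Br1 form while C2-Br1 breaks. C2 is a pyrimidine carbon, with a ring nitrogen on one side and the carbon of the second bromine on the other. The step is the cleavage of an aryl-halogen bond at a neutral copper complex, an oxidative addition.

The drawing leaves me some questions. How do the partners sit before the step begins? At the start the two drawn molecules lie together as one complex. Is the aryl halide already on the metal? The aryl halide is not yet bound to Cu3 at the start, and its approach is part of the climb. Which spin state do I carry along? All three points were calculated with paired spins, as a singlet.

How far has each atom travelled at the saddle point? I follow the incoming carbon first. At the transition state Cu3-C2 is 1.96 Å, at the end 1.90 Å. Then I check the bromine on copper. Cu3-Br1 is 2.33 Å at the saddle and 2.32 Å at the end. The old bond comes next. C2-Br1 moves from 1.91 Å at the start to 2.39 Å in the transition structure and to 2.85 Å at the end. I look at the triangle of C2, Cu3 and Br1. The angle C2-Cu3-Br1 is 67° in the transition state and 84° at the end. Then I look at the lactam nitrogen, which stays on copper throughout. Cu3-N4 is 1.96 Å at the transition state and 1.91 Å at the end. The angle N4-Cu3-C2 is 91° at the saddle and 88° at the end.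

What does all this cost? OrbMol v2 was fitted to ωB97M-V/def2-TZVPD, and a small network taught at this level on similar steps corrected its electronic energies. The electronic energies hold no zero-point energy. Barriers are counted from the starting minimum, as gas-phase electronic energy. The profile opens with a climb of 23.0 kcal/mol to the saddle point. Only one starting conformer and arrangement of the partners was followed. Where does the step finish? The step ends 19.2 kcal/mol above its start. From the end I read a barrier that comes to 3.8 kcal/mol for the way back. My walk stops here. Only this step of the cycle was computed. One nitrogen of the chelating ligand is held only loosely by copper once this step has ended.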